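Let me read the structures before anything else. The diazo compound is `C[C:9](C)=[N+:4]=[N-:3]`. C9 carries two methyl groups and is joined to N4, and N4 is joined to the terminal N3. The alkyne is `CC(=O)OC[C:1]#[C:8]C`. C8 carries a methyl group. C1 carries a methylene group, and that methylene group leads through an oxygen to the rest of the ester. So the two alkyne carbons have different neighbours, and the diazo compound has two different ends. I can pair those ends in two ways, and I will write both down.

Path 1 comes first: `C[C:9](C)=[N+:4]=[N-:3].CC(=O)OC[C:1]#[C:8]C>>CC(=O)OC[C:1]1=[C:8](C)[C:9](C)(C)[N:4]=[N:3]1`. Here C9 forms a new bond to C8, and N3 forms a new bond to C1. The product is `CC(=O)OC[C:1]1=[C:8](C)[C:9](C)(C)[N:4]=[N:3]1`. Its ring holds five atoms: C1, C8, C9, N4 and N3. C9 now sits beside the methyl-bearing C8, and N3 sits beside C1 with its ester arm.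

Path 2 is the other pairing: `C[C:9](C)=[N+:4]=[N-:3].CC(=O)OC[C:1]#[C:8]C>>CC(=O)OC[C:1]1=[C:8](C)[N:3]=[N:4][C:9]1(C)C`. Here C9 forms a new bond to C1, and N3 forms a new bond to C8. The product is `CC(=O)OC[C:1]1=[C:8](C)[N:3]=[N:4][C:9]1(C)C`, again with a ring of five atoms. Now C9 sits beside C1 with its ester arm, and N3 sits beside the methyl-bearing C8.

Each path forms two bonds, and no bond breaks outright. On each, C9-N4 drops to a single bond, and the triple bond between C1 and C8 ends as a double bond in the ring. The same atoms take part on both sides, and the pairing is what differs. I want to know how high each barrier stands and what each transition state looks like.

Before any number, I set down a blind forecast. The forecaster reasoned that the two ends of the alkyne would differ mainly through the oxygen in the arm on C1. It expected the two methyl groups on C9 to meet that arm on path 2. Path 1 would set the small methyl group on C8 beside C9 and would let the thin nitrogen end sit beside the arm. The pull of the oxygen might invite C9 towards C1, but the forecaster thought that this pull would be small. The forecaster judged that the contact between the methyl groups and the arm would count for more than that pull. The forecaster expected that path 1 would have the lower barrier.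

Here the level is ωB97M-V/def2-TZVP//B3LYP-D3(BJ)/def2-SVP in the gas phase, energies are told in electronic energy and a barrier is measured from the separated molecules, save where something else is named. The blind forecast that path 1 would have the lower barrier does not hold: the barrier in electronic energy above the separated molecules at ωB97M-V/def2-TZVP//B3LYP-D3(BJ)/def2-SVP in the gas phase on path 2, 12.5 kcal/mol, and that on path 1, 12.4 kcal/mol, are about the same.

Now I go to the saddle points. On both paths the reacting atoms form a ring of five atoms there. I start with path 1. Its transition state shows lengths of 2.30 Å for C9-C8 and 2.31 Å for N3-C1 at the transition state of path 1. I move to path 2, which has lengths of 2.30 Å for C9-C1 and 2.32 Å for N3-C8 at the transition state of path 2.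

I put the barriers side by side once more. The barrier in electronic energy above the separated molecules at ωB97M-V/def2-TZVP//B3LYP-D3(BJ)/def2-SVP in the gas phase of path 1 and that of path 2 lie 0.1 kcal/mol apart, which counts as about the same. Path 1 and path 2 lie too close to name a winner.

I need one definition for the next question: by bond order is meant the Wiberg bond order in the IAO basis, at B3LYP-D3(BJ)/def2-SVP. How far has each path come at its saddle point? The transition state is early in both paths. And how do the two compare in the progress of the forming bonds? The two paths are about the same in the mean share of their change in bond order that the two forming bonds have made and the synchronicity, all at the transition state.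

Now the other end of the paths, the products I drew above. The reaction energy in electronic energy between the separate, relaxed molecules of the two sides at ωB97M-V/def2-TZVP//B3LYP-D3(BJ)/def2-SVP in the gas phase on path 2, -62.2 kcal/mol, and that on path 1, -62.5 kcal/mol, are about the same.

Last, the barriers again, now from the calculation that produced the geometries. The barrier in electronic energy above the separated molecules at B3LYP-D3(BJ)/def2-SVP in the gas phase on path 2, 9.2 kcal/mol, and that on path 1, 9.8 kcal/mol, are about the same.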